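Start with what you can read straight off the drawing, `FC(F)(F)O/[CH:7]=[CH:8]\[CH2:1][O:9][C:6](C(F)(F)F)=[NH:2]>>FC(F)(F)O[C@H:7]([NH:2][C:6](C(F)(F)F)=[O:9])[CH:8]=[CH2:1]`: a trifluoromethyl group sits on C6, which also carries N2 and O9, and a trifluoromethoxy group sits on C7, at one end of the carbon-carbon double bond. C1 is a methylene end bonded to O9.

The step drawn here, read from left to right, is a [3,3]-sigmatropic rearrangement of an allylic imidate to an amide (the Overman type).

So what has to change? N2-C7 forms and O9-C1 breaks. C6-O9 rises to a double bond, and so does C1-C8. N2-C6 drops to a single bond, and C8-C7 does the same. The atoms N2, C6, O9, C1, C8 and C7 make up a ring of six atoms at the transition state, and that ring is a chair.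

What barrier should you expect from these structures? The forecaster reasoned that the trifluoromethyl group on C6 would make N2 less nucleophilic and would also weaken the O9-C1 bond. It judged that these two effects would roughly offset. The forecaster reasoned that the allyl fragment would carry partial positive charge at C7 and that the weakly donating oxygen there would lower the barrier somewhat. The forecaster thought that the Z arrangement would force that group into a pseudoaxial position at a small cost. It concluded that the net effect would be a slight lowering.

The forecaster also expected a strongly favourable reaction energy from trading a carbon-nitrogen double bond and a carbon-oxygen single bond for a carbon-oxygen double bond and a carbon-nitrogen single bond. It expected some extra stabilisation at C7, offset slightly by the lost enol ether conjugation and the less substituted terminal alkene.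

Now for numbers, and you need a convention: unless something else is named, barriers are counted from the reactant at its lowest located minimum and given in electronic energy, in the gas phase, at ωB97M-V/def2-TZVP//B3LYP-D3(BJ)/def2-SVP.

How high is the saddle point? The calculation arrives at a barrier that comes to 37.4 kcal/mol above the reactant at its lowest located minimum, in electronic energy at ωB97M-V/def2-TZVP//B3LYP-D3(BJ)/def2-SVP in the gas phase.

The blind forecast of 26.0 kcal/mol for the barrier in electronic energy above the reactant at its lowest located minimum at ωB97M-V/def2-TZVP//B3LYP-D3(BJ)/def2-SVP in the gas phase proved 11.4 kcal/mol too low.

Is that the only number you can quote for this saddle point? Go through the kinds of energy one at a time. With zero-point energy included, you get a barrier that comes to 36.0 kcal/mol above the reactant at its lowest located minimum, in electronic energy with zero-point energy at ωB97M-V/def2-TZVP//B3LYP-D3(BJ)/def2-SVP in the gas phase.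

Enthalpy comes next, with a barrier that comes to 35.6 kcal/mol above the reactant at its lowest located minimum, in enthalpy at ωB97M-V/def2-TZVP//B3LYP-D3(BJ)/def2-SVP in the gas phase.

Then you reach a barrier that comes to 38.5 kcal/mol above the reactant at its lowest located minimum, in free energy (harmonic, 1 atm) at ωB97M-V/def2-TZVP//B3LYP-D3(BJ)/def2-SVP in the gas phase.

Treating the low modes after Grimme gives a barrier that comes to 37.5 kcal/mol above the reactant at its lowest located minimum, in free energy (low modes after Grimme, 1 atm) at ωB97M-V/def2-TZVP//B3LYP-D3(BJ)/def2-SVP in the gas phase.

One term remains. The standard state says at which concentration of each dissolved species a free energy is counted.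

The harmonic treatment then gives a barrier that comes to 38.5 kcal/mol above the reactant at its lowest located minimum, in free energy (harmonic, 1 M) at ωB97M-V/def2-TZVP//B3LYP-D3(BJ)/def2-SVP in the gas phase.

The low modes after Grimme give a barrier that comes to 37.5 kcal/mol above the reactant at its lowest located minimum, in free energy (low modes after Grimme, 1 M) at ωB97M-V/def2-TZVP//B3LYP-D3(BJ)/def2-SVP in the gas phase.

Where does the step lead? The path ends with a reaction energy of -24.2 kcal/mol between the minima at the two ends of the path, in electronic energy at B3LYP-D3(BJ)/def2-SVP in the gas phase.

The same path has a reaction energy of -23.5 kcal/mol between the minima at the two ends of the path, in electronic energy at ωB97M-V/def2-TZVP//B3LYP-D3(BJ)/def2-SVP in the gas phase.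

The calculation also has a reaction energy of -18.0 kcal/mol between the reactant and the product, each at its lowest located minimum, in electronic energy at ωB97M-V/def2-TZVP//B3LYP-D3(BJ)/def2-SVP in the gas phase.

The blind forecast of -17.0 kcal/mol for the reaction energy in electronic energy between the reactant and the product, each at its lowest located minimum at ωB97M-V/def2-TZVP//B3LYP-D3(BJ)/def2-SVP in the gas phase proved 1.0 kcal/mol too high, which counts as a hit.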